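How close can a forecast come to this reaction if it starts from the structures alone?

Let us take that slowly, one item at a time. The forecaster could see the structures, the bonds that change, the level, the medium and what was asked, and it could not see a single number of the calculation. It saw the reaction like this: `CC[C:2](C)=[N+:4]=[N-:5].c1cncc(C[C:7]#[CH:9])c1>>CC[C@@:2]1(C)[N:4]=[N:5][CH:9]=[C:7]1Cc1cccnc1`. Each side of the arrow carries the same atom numbers, and these let you follow every reacting atom across.

As drawn, from left to right, this step is a 1,3-dipolar cycloaddition of a diazo compound to an alkyne.

Partner A is `CC[C:2](C)=[N+:4]=[N-:5]`, which bears C2, N4 and N5, and partner B is `[CH:9]#[C:7]Cc1cccnc1`, which bears C7 and C9.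

Read the structures before anything else. C2 carries a methyl group and an ethyl group, N5 is the end nitrogen, C9 carries a hydrogen, and C7 carries a methylene group that leads to a pyridine ring. Two bonds form, C2-C7 and N5-C9, and a ring of five atoms closes. C2-N4 drops to a single bond, and C7-C9 drops from a triple to a double bond. In the product, C2 is bonded to N4 and C7, and N5 is bonded to C9.

Now follow the forecaster. The forecaster reasoned that the two alkyl groups on C2 would make that carbon a better nucleophile. The forecaster judged the pyridylmethyl group to be a plain alkyl group electronically, and it concluded that the alkyne would be unactivated. The forecaster expected such an alkyne to need a higher barrier than an electron-poor one. It expected C2-C7 to be the more advanced forming bond, since it would join the nucleophilic carbon to the electrophilic alkyne carbon. The forecaster expected N5-C9 to lag. It expected both distances to remain beyond the final bond lengths and the alkyne to be only partly bent. The forecaster concluded that the transition state would be early.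

Keep those expectations in mind while we walk through the calculation. The path has a single stage, and the saddle point on it has a single imaginary frequency of 441i cm-1.

What do the two partners offer each other in orbital terms? The calculation places the HOMO of partner A at -5.4 eV at B3LYP-D3(BJ)/def2-SVP and the LUMO of partner B at -0.9 eV at B3LYP-D3(BJ)/def2-SVP. For the opposite pairing it has the HOMO of partner B at -7.0 eV at B3LYP-D3(BJ)/def2-SVP and the LUMO of partner A at -1.0 eV at B3LYP-D3(BJ)/def2-SVP. The gap from the HOMO of partner B to the LUMO of partner A at B3LYP-D3(BJ)/def2-SVP, 5.9 eV, is larger than the gap from the HOMO of partner A to the LUMO of partner B at B3LYP-D3(BJ)/def2-SVP, 4.5 eV.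

How high is the climb, and where does the step end? The setting, unless another is named: electronic energy, PBE0-D3(BJ)/def2-TZVP//B3LYP-D3(BJ)/def2-SVP, the gas phase, with a barrier measured from the separated molecules. For the whole step the calculation has a -63.1 kcal/mol reaction energy in electronic energy between the separate, relaxed molecules of the two sides at PBE0-D3(BJ)/def2-TZVP//B3LYP-D3(BJ)/def2-SVP in the gas phase. On the geometries optimised at B3LYP-D3(BJ)/def2-SVP, the saddle point's and those of the minima on both sides, the barrier in electronic energy above the separated molecules in the gas phase comes to 9.0 kcal/mol at B3LYP-D3(BJ)/def2-SVP, 12.3 kcal/mol at M06-2X/6-311+G(d,p), 14.8 kcal/mol at M06-2X/def2-TZVP, 12.6 kcal/mol at ωB97M-V/def2-TZVP and 10.8 kcal/mol at PBE0-D3(BJ)/def2-TZVP. The blind forecast of 17.0 kcal/mol for the barrier in electronic energy above the separated molecules at PBE0-D3(BJ)/def2-TZVP//B3LYP-D3(BJ)/def2-SVP in the gas phase came out 6.2 kcal/mol too high.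

Where do the two new bonds stand at the top of the climb? The optimised structure has a C2-C7 distance of 2.32 Å at the transition state. The forecast of 2.25 Å for C2-C7 came out 0.07 Å too short, which counts as a hit. Across the other new bond, the saddle point shows an N5-C9 distance of 2.27 Å. The forecast of 2.45 Å for N5-C9 came out 0.18 Å too long.

What distances do these bonds end up with? The path finishes with a C2-C7 distance of 1.51 Å at the product end of the path and an N5-C9 distance of 1.42 Å.

Distances are one measure, and electron sharing is another. The bond orders are of Wiberg's kind, in the IAO basis and the charges are IAO charges, at B3LYP-D3(BJ)/def2-SVP. The saddle point carries C2-C7 with a bond order of 0.28 at the transition state and N5-C9 with a bond order of 0.27. Among the bonds already present in the partners, the same structure has C2-N4 with a bond order of 1.28, C7-C9 with a bond order of 2.56 and N4-N5 with a bond order of 2.27.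

How much charge has moved between the two molecules at that point? Partner A has given up 0.12 e of charge at the transition state.

Then comes the matter of how far each new bond has come. C2-C7 has made 28% of its change in bond order at the transition state, and N5-C9 has made 24% of its change in bond order. The two forming bonds have made 26% of their change in bond order on average. As to the look of the saddle point, the blind forecast that the transition state would be early holds: this is an early transition state.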